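`COC(=O)[C:2](C#N)=[N+:9]=[N-:1].C[C:6]#[C:4]CO`

Five atoms carry the whole change in this step: C2, N9 and N1 of the diazo compound `COC(=O)[C:2](C#N)=[N+:9]=[N-:1]`, and C4 and C6 of the alkyne `C[C:6]#[C:4]CO`. At the saddle point these reacting atoms form a ring of five, and the calculation describes the ester carbonyl group as s-trans to the C2-N9 double bond. In the diazo partner C2 bears a methyl ester group and a cyano group and is drawn with a double bond to N9, which carries the formal positive charge; N1, at the end of the chain, carries the formal negative charge. In the alkyne C6 bears a methyl group and C4 a hydroxymethyl group. Two new bonds are needed. C2-C4 forms, and N1-C6 forms. Within the same step C2-N9 drops to a single bond, and the triple bond C4-C6 is drawn as a double bond in the product `COC(=O)[C@:2]1(C#N)[N:9]=[N:1][C:6](C)=[C:4]1CO`. That product is a five-membered heterocycle in which C2 has become a quaternary stereocentre and neither nitrogen has a formal charge.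

The structures settle which bonds change. They leave open how high the saddle point lies above the two partners, and how the answer depends on the level at which the energy is evaluated. What does each level give for this one barrier, and what for the reaction energy?

A convention is needed for the energies: the level is B3LYP-D3(BJ)/def2-SVP in the gas phase and the energies are given in electronic energy, unless something else is named; a barrier is counted from the separated molecules. All stationary points, the saddle point and the minima on either side of it, were optimised at that level, and every other level enters as a single point on those structures. At the geometry's own level the cycloaddition has a barrier of 15.5 kcal/mol in electronic energy above the separated molecules at B3LYP-D3(BJ)/def2-SVP in the gas phase. The accompanying thermochemistry is a -44.2 kcal/mol reaction energy in electronic energy between the separate, relaxed molecules of the two sides at B3LYP-D3(BJ)/def2-SVP in the gas phase.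

The nearest relative by name comes next, and it yields a barrier of 24.5 kcal/mol in electronic energy above the separated molecules at B3LYP/def2-SVP//B3LYP-D3(BJ)/def2-SVP in the gas phase. Set against the starting value, in electronic energy in the gas phase, the change from B3LYP-D3(BJ)/def2-SVP to B3LYP/def2-SVP//B3LYP-D3(BJ)/def2-SVP raises the barrier, counted from the separated molecules, by 8.9 kcal/mol. For the ring closure as a whole this level returns a -34.8 kcal/mol reaction energy in electronic energy between the separate, relaxed molecules of the two sides at B3LYP/def2-SVP//B3LYP-D3(BJ)/def2-SVP in the gas phase.

The two remaining levels share another functional and differ in basis set. One of them assigns the step a barrier of 19.3 kcal/mol in electronic energy above the separated molecules at M06-2X/6-31G(d)//B3LYP-D3(BJ)/def2-SVP in the gas phase. Here in electronic energy in the gas phase, the change from B3LYP-D3(BJ)/def2-SVP to M06-2X/6-31G(d)//B3LYP-D3(BJ)/def2-SVP raises the barrier, counted from the separated molecules, by 3.7 kcal/mol. Its companion number is a -48.6 kcal/mol reaction energy in electronic energy between the separate, relaxed molecules of the two sides at M06-2X/6-31G(d)//B3LYP-D3(BJ)/def2-SVP in the gas phase.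

The other of the pair leads to a barrier of 23.9 kcal/mol in electronic energy above the separated molecules at M06-2X/def2-TZVP//B3LYP-D3(BJ)/def2-SVP in the gas phase. The product side is described by a -39.5 kcal/mol reaction energy in electronic energy between the separate, relaxed molecules of the two sides at M06-2X/def2-TZVP//B3LYP-D3(BJ)/def2-SVP in the gas phase. As for the difference from the geometry's own level, in electronic energy in the gas phase, the change from B3LYP-D3(BJ)/def2-SVP to M06-2X/def2-TZVP//B3LYP-D3(BJ)/def2-SVP raises the barrier, counted from the separated molecules, by 8.4 kcal/mol.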